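What sits on the reacting atoms of `CCC(C)(C)[C@@:4]1([Cl:7])[N:1]=[N:9]1>>CCC(C)(C)[C:4][Cl:7].[N:1]#[N:9]`? C4 carries the chlorine atom Cl7 and an alkyl group, whose attached carbon bears two methyl groups and an ethyl group. N1 and N9 carry no substituent.

The step drawn here, read from left to right, is a loss of dinitrogen from a diazirine to a carbene.

What does the ring look like? C4, N1 and N9 form a three-membered ring, and N1 and N9 are joined by a double bond.

Which drawn bonds are lost? C4-N1 breaks and C4-N9 breaks, and both ring bonds of C4 are gone in the products.

What is new in the products? N1 and N9 leave as a separate molecule, joined by a triple bond. C4 now bears two substituents, Cl7 and the alkyl group.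

The geometries come from B3LYP-D3(BJ)/def2-SVP; the barriers, electronic energies in the gas phase, count from the reactant at its lowest located minimum.

At B3LYP/def2-SVP this step's barrier is 36.1 kcal/mol, at B3LYP-D3(BJ)/def2-SVP 35.8 kcal/mol: a move by -0.3 kcal/mol. For that change the class's median is -0.2 kcal/mol over 57 steps computed alike; eight of ten lie between -0.9 kcal/mol and +0.7 kcal/mol; this step lies inside that span. The class's median move is small, -0.2 kcal/mol, so it is the allowance that counts; what carries over to a next step computed alike is the barrier at B3LYP/def2-SVP plus the class's median, with an allowance of 0.9 kcal/mol, as an estimate of the barrier at B3LYP-D3(BJ)/def2-SVP: in the class itself that held for eight of ten or more of the steps. With nothing added this step's barriers at B3LYP/def2-SVP and at B3LYP-D3(BJ)/def2-SVP lie 0.3 kcal/mol apart; the sum with the median, 35.9 kcal/mol, is 0.1 kcal/mol off, within the allowance. The 57 steps counted do not include this step.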